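`C[c:2]1[cH:3]o[c:7](O)[cH:6]1`

Which bonds have to be made and broken at C7, C3, C2 and C6 in `C[c:2]1[cH:3]o[c:7](O)[cH:6]1>>C[C:2]1=[CH:6][C:7]2(O)O[CH:3]21`? Sorted by what happens to the bonds, this step stands with steps that start from one molecule, from a public data set, recomputed at one level, in which likewise a carbon-carbon bond forms, an aromatic carbon-carbon bond becomes a double bond, two aromatic carbon-carbon bonds become single bonds and two aromatic carbon-oxygen bonds become single bonds. The sorting looks at the changing bonds and at which of them share an atom, at nothing beyond in the molecule; the members hold up to 10 non-hydrogen atoms.

What do you have in front of you? The reactant is a furan, a five-membered ring of four carbons and one oxygen, and you can walk round it like this: C2, C3, the oxygen, C7, C6, and back to C2. C2 carries a methyl group, C7 carries a hydroxyl group, and C3 and C6 each carry one hydrogen. Notice that C3 and C7 are both bonded to the ring oxygen and have no bond to each other. Which bond is new, then? C7-C3 forms, across the ring. And the other ring bonds between carbons? C7-C6 drops to a single bond, C2-C3 drops to a single bond, and C2-C6 rises to a double bond. What do you get? The product has two rings that share the new bond: a three-membered ring of C3, C7 and the oxygen, and a four-membered ring of C2, C3, C7 and C6. C7 now bears the hydroxyl group, the oxygen, C3 and C6, all through single bonds. C3 bears its hydrogen, the oxygen, C2 and C7. C2 and C6, joined by the double bond, bear the methyl group and a hydrogen.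

One level throughout, B3LYP-D3(BJ)/def2-SVP, geometries and harmonic frequencies included; 298.15 K, an ideal gas at 1 atm; in this class one molecule passes through the saddle point; each barrier is taken from the minimum at the reactant end of the path. The Gibbs free energy of activation is the electronic barrier plus the changes in zero-point energy and thermal enthalpy, plus the entropy term, which is minus the temperature times the change in entropy. The electronic barrier of this step, 92.3 kcal/mol, becomes 89.5 kcal/mol in free energy: the correction amounts to -2.8 kcal/mol. Four in five of 57 counted steps of the class show a correction from -3.5 kcal/mol to -1.8 kcal/mol, median -2.7 kcal/mol; this step's correction lies inside that range. The rule to carry over: electronic barrier less 2.7 kcal/mol gives the barrier in free energy, within 0.9 kcal/mol for at least four in five counted steps. Here: 89.6 kcal/mol with the median correction, 89.5 kcal/mol by the calculation: 0.1 kcal/mol apart, inside the margin.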